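The bonds to be made and broken here, named by the labels of `COC(=O)c1ccc(/[CH:3]=[CH:5]\[O:2][CH2:1][CH:6]=[CH2:4])cc1>>COC(=O)c1ccc([C@H:3]([CH2:4][CH:6]=[CH2:1])[CH:5]=[O:2])cc1`, are C3-C4 and O2-C1. As drawn, from left to right, this step is a Claisen-type [3,3]-sigmatropic rearrangement of an allyl vinyl or allyl aryl ether, sulfide or amine. The reactant is an ether whose oxygen, O2, joins two carbon chains. On one side O2 is bound to C5, a carbon of the double bond C3-C5; on the other it is bound to C1, the methylene carbon of an allyl group, in which C1 is attached to C6 and the double bond runs from C6 to the terminal methylene carbon C4. C5 bears one hydrogen besides O2, and C3 bears one hydrogen and a benzene ring. That ring carries a methyl ester group at the position para to C3, and as drawn the aryl group on C3 and O2 on C5 stand cis across the double bond. C1 bears two hydrogens, C6 one and C4 two; the allyl group has no further substituent. The six atoms C3, C5, O2, C1, C6 and C4 make an open chain in the reactant, with C3 and C4 at its two ends; at the saddle point of this step the reacting atoms form a ring of six atoms, in a chair shape. The new bond C3-C4 forms between the two ends of that chain, and O2-C1 breaks. C5-O2 rises to a double bond and C3-C5 drops to a single bond; C1-C6 rises to a double bond and C6-C4 drops to a single bond. The product has an aldehyde at C5 and a terminal double bond between C6 and C1, and C3 is now a stereocentre bearing the aryl group, the aldehyde carbon C5, the methylene carbon C4 and one hydrogen. On geometries from B3LYP-D3(BJ)/def2-SVP throughout: electronic energies in the gas phase, with barriers from the reactant at its lowest located minimum. At B3LYP-D3(BJ)/def2-SVP this step's barrier is 25.4 kcal/mol, at B3LYP-D3(BJ)/def2-TZVP 24.5 kcal/mol: a move by -0.9 kcal/mol. Of its class 2,091 steps are computed alike: for them that move has a median of -1.3 kcal/mol, and eight of ten lie between -2.2 kcal/mol and -0.1 kcal/mol: this step lies inside that span. Add the class's median to a barrier at B3LYP-D3(BJ)/def2-SVP: in eight of ten or more of these steps the sum lay within 1.2 kcal/mol of the barrier at B3LYP-D3(BJ)/def2-TZVP; on a next step of the class allow for as much. This step's own sum, 24.1 kcal/mol, misses its barrier at B3LYP-D3(BJ)/def2-TZVP by 0.4 kcal/mol: within the allowance.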